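I have this step in front of me, `CC[C:3]#[N+:4][O-:1].CCO[C:7](C)=[CH2:5]>>CCO[C@@:7]1(C)[O:1][N:4]=[C:3](CC)[CH2:5]1`: how high is its barrier, and what does its transition state look like?

On seeing these structures the forecaster thought that the alkene would be rich in electrons, with an ethoxy group on its carbon C7. Before we follow that thought further, let us be clear about what we are looking at.

As drawn, from left to right, this step is a 1,3-dipolar cycloaddition of a nitrile oxide to an alkene.

Partner A is `CC[C:3]#[N+:4][O-:1]`, which bears O1, C3 and N4, and partner B is `[CH2:5]=[C:7](C)OCC`, which bears C5 and C7.

Read the drawing atom by atom. In the first molecule C3 carries an ethyl group and is bonded to N4, and N4 is bonded to O1, with a formal plus charge on N4 and a formal minus charge on O1. In the second molecule C5 is the methylene end of the double bond, and C7 carries a methyl group and an ethoxy group. C3-C5 and O1-C7 are the two bonds that form. C3-N4 is drawn as a triple bond on the left and as a double bond on the right, and C5-C7 drops to a single bond. The product ring has five atoms: O1, N4, C3, C5 and C7.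

Now back to the forecaster. The forecaster reasoned that the nucleophilic methylene end C5 should attack the electrophilic carbon C3, and that O1 should close onto C7 as the carbon with partial positive charge. The forecaster expected a distinctly asynchronous transition state from this polarised match. C3-C5 should be the more advanced contact. O1-C7 was expected to stay long, with methyl and ethoxy on C7 and a weakly nucleophilic oxygen as its partner. The ethoxy group should bring the barrier down relative to a plain alkene, and the forecaster reasoned that the methyl group on C7 would offset part of that help. The forecaster concluded that one advanced bond, one long bond and a strongly exothermic ring closure would place the transition state on the early side.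

Keep those thoughts in mind while we go through the calculation one item at a time.

Begin with the frontier orbitals of the separate molecules. Partner B offers the HOMO of partner B at -6.0 eV at B3LYP-D3(BJ)/def2-SVP, and partner A offers the LUMO of partner A at 0.6 eV at B3LYP-D3(BJ)/def2-SVP. Pairing the orbitals both ways round, the gap from the HOMO of partner A to the LUMO of partner B at B3LYP-D3(BJ)/def2-SVP, 7.6 eV, is larger than the gap from the HOMO of partner B to the LUMO of partner A at B3LYP-D3(BJ)/def2-SVP, 6.6 eV.

Next comes the saddle point, where the five reacting atoms form a ring. The path has a single stage. Take the carbon-carbon contact: the optimised structure has a C3-C5 distance of 2.20 Å at the transition state.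

The forecast of 2.20 Å for C3-C5 was exactly right, which counts as a hit.

The contact to the oxygen comes out in the same structure as an O1-C7 distance of 2.61 Å.

The forecast of 2.50 Å for O1-C7 was 0.11 Å too short, which counts as a hit.

For scale, the finished ring has a C3-C5 distance of 1.51 Å at the product end of the path, beside an O1-C7 distance of 1.44 Å.

Distances are one measure, and there is a second one to look at. For that measure, the charges are IAO charges and the bond orders are of Wiberg's kind, in the IAO basis, at B3LYP-D3(BJ)/def2-SVP. Comparing the two new contacts at the saddle point, the bond order of C3-C5 at the transition state, 0.29, is larger than that of O1-C7, 0.13. C3-C5 has covered 29% of the way to its product bond order at the transition state, and O1-C7 has covered 15% of the way to its product bond order. On average the two forming bonds stand at 22% of their change in bond order. Inside the partners the computed structure has C3-N4 with a bond order of 2.13, C5-C7 with a bond order of 1.57 and N4-O1 with a bond order of 1.36. Between the two molecules, partner B has given up 0.11 e of charge at the transition state, and partner A has taken up 0.11 e of charge at the transition state. Along the path C3-C5 changes before O1-C7.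

On the character of the saddle point as a whole, the blind forecast that the transition state would be early holds: this is an early transition state.

That leaves the energy, which you asked about at the start. Here the level is ωB97X-D/def2-TZVP//B3LYP-D3(BJ)/def2-SVP in the gas phase, energies are told in electronic energy and a barrier is measured from the separated molecules, save where something else is named. The whole step comes to a -46.6 kcal/mol reaction energy at ωB97X-D/def2-TZVP//B3LYP-D3(BJ)/def2-SVP in the gas phase, in electronic energy, between the separate, relaxed molecules of the two sides.

A change of medium is one check on the climb. At B3LYP-D3(BJ)/def2-SVP, in electronic energy, the SMD (solvation model based on density) continuum model of acetonitrile in place of the gas phase raises the barrier, counted from the separated molecules, by 1.6 kcal/mol. At B3LYP-D3(BJ)/def2-SVP, in electronic energy, the SMD (solvation model based on density) continuum model of toluene in place of the gas phase raises the barrier, counted from the separated molecules, by 1.5 kcal/mol.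

Now the height of the barrier itself, across the functionals and basis sets. Keeping the structures of the saddle point and of the minima on both sides as B3LYP-D3(BJ)/def2-SVP gave them, the barrier in electronic energy above the separated molecules in the gas phase is 9.7 kcal/mol at B3LYP-D3(BJ)/def2-SVP, 15.0 kcal/mol at B3LYP/6-31G(d), 13.5 kcal/mol at M06-2X/6-31G(d), 17.3 kcal/mol at M06-2X/def2-TZVP and 16.7 kcal/mol at ωB97X-D/def2-TZVP.

The blind forecast of 12.0 kcal/mol for the barrier in electronic energy above the separated molecules at ωB97X-D/def2-TZVP//B3LYP-D3(BJ)/def2-SVP in the gas phase was 4.7 kcal/mol too low.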